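`C1C[C:7](=[CH2:8])[C:2]1=[CH2:3].C/[N:4]=[CH:9]/C1CC1>>C[N:4]1[CH2:8][C:7]2=[C:2](CC2)[CH2:3][C@@H:9]1C1CC1`

`C1C[C:7](=[CH2:8])[C:2]1=[CH2:3].CC/[CH:9]=[N:4]/C>>CC[C@H:9]1[CH2:3][C:2]2=[C:7](CC2)[CH2:8][N:4]1C`

The two reactions shown share their class: either one, taken from left to right as drawn, is a hetero-Diels-Alder reaction of a diene with a heterodienophile.

The single change between the two reactions is the group on C9: the cyclopropyl member carries a cyclopropyl group there, the ethyl member an ethyl group. On the left-hand side of each stands the same diene, a four-membered carbon ring in which the neighbouring ring atoms C2 and C7 each bear a methylene end, C3 on C2 and C8 on C7. Beside it stands a heterodienophile with a double bond C9-N4, a methyl group on N4, and a hydrogen and the varied group on C9. On the right-hand side of each stands one molecule: a six-membered ring of N4, C8, C7, C2, C3 and C9, fused to the four-membered ring along C2-C7. Two bonds are new on this side, C3-C9 and C8-N4. C3-C2, C7-C8 and C9-N4 each drop to a single bond, and C2-C7 rises to a double bond. The varied group stands directly on C9, an atom whose bonds change: on the left-hand side on the doubly bonded carbon of the heterodienophile, on the right-hand side on the ring carbon between C3 and N4.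

At neither level is a structure relaxed again: reactants and products stand as optimised at B3LYP-D3(BJ)/def2-SVP; gas phase and electronic energy are common to the four reaction energies; one definition serves both members: right-hand side less left-hand side, taken between the separate, relaxed molecules of the two sides; lower means more negative or less positive, and a lower member is named only where the two differ by more than 1.0 kcal/mol.

Taken at B3LYP/def2-SVP, the reaction energy is -17.4 kcal/mol in the cyclopropyl member's case and -18.8 kcal/mol in the ethyl member's; the ethyl member's reaction energy is the lower of the two, by 1.4 kcal/mol.

At B3LYP-D3(BJ)/def2-SVP the reaction energy of the cyclopropyl member is -26.9 kcal/mol and that of the ethyl member -28.1 kcal/mol; the ethyl member's reaction energy is the lower of the two, by 1.2 kcal/mol.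

The difference, the ethyl member's reaction energy less the cyclopropyl member's, is what a formal exchange would cost or give: the ethyl member's reaction forwards together with the cyclopropyl member's backwards.

The shifts from B3LYP/def2-SVP to B3LYP-D3(BJ)/def2-SVP are -9.5 kcal/mol (the cyclopropyl member) and -9.3 kcal/mol (the ethyl member); that takes the difference from -1.4 kcal/mol to -1.2 kcal/mol: a change of 0.2 kcal/mol.

In this class, where 1,499 pairs of 1,358 reactions are counted, signs aside, the median is 6.8 kcal/mol for a reaction energy's shift and 0.4 kcal/mol for a difference's change, and 1.3 kcal/mol bounds the change in eight pairs out of ten; of 1,148 pairs with a lower member at B3LYP/def2-SVP, that member is still the lower at B3LYP-D3(BJ)/def2-SVP in 1,013, the other one in 6, and the call is too close in 129; this pair is one of the pairs counted for the class.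

On a further pair from this class, the difference at B3LYP-D3(BJ)/def2-SVP can be put equal to the one at B3LYP/def2-SVP, a rule that is off by 1.3 kcal/mol or less eight times out of ten; of the 1,148 ranked pairs the ranking survives in 1,013; a difference changes by 0.4 kcal/mol in the median, a reaction energy on its own shifts by 6.8 kcal/mol: at least twice as much; agreement between the two settings is counted; the accuracy of either level is a separate matter.

The rule, applied to this pair, misses by 0.2 kcal/mol, within the 1.3 kcal/mol allowed; at B3LYP/def2-SVP as at B3LYP-D3(BJ)/def2-SVP, the lower reaction energy belongs to the ethyl member.

How often such an estimate holds was counted on some computed cases of the class; for further cases it may hold less often.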